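Notes for later, beginning at the reactant end of the path, with the two partners as drawn on the left. The step: `Fc1c(F)c(F)c([N:4]=[N+:9]=[N-:8])c(F)c1F.C[C:6](C=O)=[CH2:2]>>C[C@@:6]1(C=O)[N:8]=[N:9][N:4](c2c(F)c(F)c(F)c(F)c2F)[CH2:2]1`. The step drawn here, read from left to right, is a 1,3-dipolar cycloaddition of an azide to an alkene.

Read the left side. The azide is the chain N4, N9, N8: N4 carries the benzene ring with its five fluorines, N9 carries the formal plus charge, and N8, the outer nitrogen, carries the formal minus charge. The alkene is the double bond C2-C6. C2 is a methylene end with two hydrogens. C6 carries a methyl group and the aldehyde group, so the two alkene carbons differ.

Now the right side. N4 is bonded to C2 and N8 is bonded to C6, so two bonds form, N4-C2 and N8-C6, each joining an end of the azide chain to an end of the alkene. The methylene end goes to the nitrogen with the fluorinated ring, and the carbon with the two substituents goes to the outer nitrogen. The product carries a ring of five atoms. Its members, in order around the ring, are C6, N8, N9, N4, C2. N4-N9 drops to a single bond. C2-C6 drops to a single bond as well. N9 stays between N4 and N8, and the formal charges of the azide chain are gone. The aldehyde group and the methyl group stay on C6, and the five fluorines stay on their ring.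

Two conventions for everything below. Unless something else is named, barriers are counted from the complex of the two partners and given in electronic energy, in the gas phase, at B3LYP-D3(BJ)/def2-SVP. The bond orders are of Wiberg's kind, in the IAO basis.

The pairs to watch are N4 with C2 and N8 with C6. In the calculation, once 3% of the stretch of the path in which the bonds change lies behind, the electronic energy at B3LYP-D3(BJ)/def2-SVP in the gas phase has come to 9.6 kcal/mol above the complex of the two partners; N4-C2 measures 2.46 Å (bond order 0.08), N8-C6 measures 2.69 Å (0.04).

Where does the transition state lie? 43% of the stretch of the path in which the bonds change lies before the transition state.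

How high is the barrier to get there? The calculation finds a 17.6 kcal/mol barrier above the complex of the two partners, in electronic energy at B3LYP-D3(BJ)/def2-SVP in the gas phase. Beside it stands a 21.8 kcal/mol barrier above the complex of the two partners, in electronic energy at ωB97M-V/def2-TZVP//B3LYP-D3(BJ)/def2-SVP in the gas phase.

How far have the two forming bonds come at the transition state? At the transition state the two forming bonds stand, on average, at 35% of their change in bond order; under 40% counts as early and over 60% as late, so it is early; the per cent of the stretch measures something else, the place on the way. The path has a single stage.

Back to N4-C2 and N8-C6. On the computed path, once 49% of the stretch of the path in which the bonds change lies behind, the electronic energy at B3LYP-D3(BJ)/def2-SVP in the gas phase has come to 17.2 kcal/mol above the complex of the two partners; N4-C2 measures 2.00 Å (bond order 0.45), N8-C6 measures 2.16 Å (0.37).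

From the point at 49% of that stretch the energy has 34.6 kcal/mol yet to fall to the minimum at the product end of the path. For the whole step, the calculation gives a -17.4 kcal/mol reaction energy between the minima at the two ends of the path, in electronic energy at B3LYP-D3(BJ)/def2-SVP in the gas phase.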